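`C[Si](C)(C)C[CH2:9][C:6]Cl`

Which bonds do you have to make and break here? They are H9-C6 and H9-C9, and you can read both off the drawing: `C[Si](C)(C)C[CH2:9][C:6]Cl>>C[Si](C)(C)C/[CH:9]=[CH:6]\Cl`. As drawn, from left to right, this step is a 1,2-shift of hydrogen in a singlet carbene. What do you have on the left? It is `C[Si](C)(C)C[CH2:9][C:6]Cl`, a chain with a trimethylsilyl group at one end and a carbene carbon at the other. The silicon is bonded to a methylene carbon, and that carbon is bonded to C9. C9 bears two hydrogens, one of them H9, and is bonded to C6. C6 carries chlorine and C9, and no hydrogen. And on the right? You find `C[Si](C)(C)C/[CH:9]=[CH:6]\Cl`, a chloroalkene. What has changed at the reacting atoms? H9-C6 is a new bond and H9-C9 is gone: H9 passes from C9 to C6. C9-C6 rises to a double bond. C6 bears chlorine and the former H9, and C9 bears one hydrogen and the carbon attached to silicon. All energies are electronic energies in the gas phase; the geometries come from B3LYP-D3(BJ)/def2-SVP and stay the same at both levels; reaction energies are differences between the reactant and the product, each at its lowest located minimum. For this step the calculation gives a reaction energy of -64.3 kcal/mol at B3LYP-D3(BJ)/def2-SVP and of -61.7 kcal/mol at ωB97M-V/def2-TZVP, a shift of +2.6 kcal/mol. Among the 117 steps counted for this class, the same change of level shifts the reaction energy by +3.7 kcal/mol in the median, by +2.6 kcal/mol to +5.4 kcal/mol in eight of ten; this step, one of those counted, lies at the lower end of that span. For a further step of this class, add 3.7 kcal/mol to its reaction energy at B3LYP-D3(BJ)/def2-SVP to estimate the one at ωB97M-V/def2-TZVP, with a margin of 1.7 kcal/mol, that span's farthest reach from its median; what the margin covers is the shift's spread among the counted steps, not the error of either level. For this step the rule yields -64.3 kcal/mol plus 3.7 kcal/mol, that is -60.6 kcal/mol, against -61.7 kcal/mol at ωB97M-V/def2-TZVP, a gap of 1.1 kcal/mol, inside the margin.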